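`C[C:2]1=[C:4]([C:1](=O)[OH:5])C1`

What happens in this step, what barrier does it have in each of two kinds of calculation, and what do I allow for on a next step of its class?

Let us begin with the drawing, which has a methyl group on C2 and a carboxylic acid group on C4: `C[C:2]1=[C:4]([C:1](=O)[OH:5])C1>>C[C:2]12C[C:4]1([OH:5])[C:1]2=O`. What changes in this step is this: a carbon-carbon bond forms, a carbon-oxygen bond forms, a carbon-oxygen bond breaks and a carbon-carbon double bond becomes a single bond; the class of this step holds steps that start from one molecule, taken from a public data set and computed anew, that share one pattern of such changes with it. The sorting looks at the changing bonds and at which of them share an atom, at nothing beyond in the molecule; the members hold up to 10 non-hydrogen atoms.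

The reactant is a cyclopropene: C2 and C4 share the double bond and close a three-membered ring through one methylene carbon, which bears two hydrogens. C2 and C4 bear no hydrogen. C1, the acid carbon on C4, carries the carbonyl oxygen and the hydroxyl oxygen O5.

Now the changes. C1-O5 breaks, and C4-O5 forms on the ring carbon next to C1. C1-C2 forms, joining the acid carbon to the other alkene carbon, and C4-C2 drops to a single bond. At the saddle point the reacting atoms C1, C2, C4 and O5 form a ring of four atoms.

The product holds a new three-membered ring of C1, C2 and C4, fused to the original ring along C4-C2. C1 is now a ketone carbon bonded to both C2 and C4, and C4 bears the hydroxyl group.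

The geometries come from B3LYP-D3(BJ)/def2-SVP; the barriers, electronic energies in the gas phase, count from the minimum at the reactant end of the path. 85.8 kcal/mol at M06-2X/def2-TZVP, 83.9 kcal/mol at ωB97M-V/def2-TZVP: this step's barrier moves by -1.9 kcal/mol between the two. Eight of ten of the 125 steps of its class computed alike show a move between -3.8 kcal/mol and -1.8 kcal/mol, with a median of -2.7 kcal/mol: this step lies inside that span. For a next step of this class computed alike, add the class's median to its barrier at M06-2X/def2-TZVP and allow 1.1 kcal/mol either way for the barrier at ωB97M-V/def2-TZVP: the sum lay that near in eight of ten or more of the steps counted. This step's own barriers, 85.8 kcal/mol at M06-2X/def2-TZVP and 83.9 kcal/mol at ωB97M-V/def2-TZVP, differ by 1.9 kcal/mol; the sum with the median, 83.1 kcal/mol, is 0.8 kcal/mol off, within the allowance. The 125 steps counted include this step.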